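The ring of atoms in which the bonds change can be read off the reaction as drawn: `C1CC[CH:4]=[N+:9]([O-:1])C1.CS[C:3]#[C:5]C>>CS[C:3]1=[C:5](C)[C@H:4]2CCCC[N:9]2[O:1]1`. At the saddle point the reacting atoms form a ring of five atoms: O1, N9, C4, C5 and C3.

What do the two partners bring to that ring? In `C1CC[CH:4]=[N+:9]([O-:1])C1`, O1 is bonded to N9, and N9 is joined to C4 by a double bond. N9 and C4 both belong to a six-membered ring. N9 carries a formal positive charge and O1 a formal negative one. In `CS[C:3]#[C:5]C`, C3 and C5 are the two ends of a triple bond: C3 bears the methylthio group and C5 a methyl group.

Which bonds must change on the way to `CS[C:3]1=[C:5](C)[C@H:4]2CCCC[N:9]2[O:1]1`? C4-C5 and O1-C3 form as two new bonds. C4-N9 drops to a single bond, and C5-C3 drops to a double bond.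

The step drawn here, read from left to right, is a 1,3-dipolar cycloaddition of a nitrone to an alkyne.

Two questions stay open. How high does the saddle point lie above the separated molecules, and how far does that number differ from one level to the next?

The saddle point and the minima on both sides were optimised at B3LYP-D3(BJ)/def2-SVP, and each further level here is a single point on those structures. The level is B3LYP-D3(BJ)/def2-SVP in the gas phase, the energies are given in electronic energy and a barrier is counted from the separated molecules, unless something else is named. For the geometry's own level, the calculation gives a 5.6 kcal/mol barrier in electronic energy above the separated molecules at B3LYP-D3(BJ)/def2-SVP in the gas phase. The whole step comes out with a -47.0 kcal/mol reaction energy in electronic energy between the separate, relaxed molecules of the two sides at B3LYP-D3(BJ)/def2-SVP in the gas phase.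

What does the first single point on these structures give? The saddle point now stands at an 8.1 kcal/mol barrier in electronic energy above the separated molecules at M06-2X/6-31G(d)//B3LYP-D3(BJ)/def2-SVP in the gas phase. For the whole step, this single point has a -53.7 kcal/mol reaction energy in electronic energy between the separate, relaxed molecules of the two sides at M06-2X/6-31G(d)//B3LYP-D3(BJ)/def2-SVP in the gas phase. From B3LYP-D3(BJ)/def2-SVP to M06-2X/6-31G(d)//B3LYP-D3(BJ)/def2-SVP the barrier, counted from the separated molecules, rises by 2.5 kcal/mol; both barriers are in electronic energy in the gas phase.

One further level remains, ωB97X-D/6-311+G(d,p), and it has its own functional and its own basis set. What barrier and what reaction energy belong to it? Its single points place the saddle point at an 11.8 kcal/mol barrier in electronic energy above the separated molecules at ωB97X-D/6-311+G(d,p)//B3LYP-D3(BJ)/def2-SVP in the gas phase. The two sides of the step are separated by a -46.5 kcal/mol reaction energy in electronic energy between the separate, relaxed molecules of the two sides at ωB97X-D/6-311+G(d,p)//B3LYP-D3(BJ)/def2-SVP in the gas phase. From B3LYP-D3(BJ)/def2-SVP to ωB97X-D/6-311+G(d,p)//B3LYP-D3(BJ)/def2-SVP the barrier, counted from the separated molecules, rises by 6.2 kcal/mol; both barriers are in electronic energy in the gas phase.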